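`C[CH:5]([C:9](=O)O)[NH:1][NH2:4]`

C9-H4, C5-C9 and N4-H4 are the bonds to watch in `C[CH:5]([C:9](=O)O)[NH:1][NH2:4]>>[H]/[N:4]=[NH+:1]/[CH-:5]C.O=[CH:9]O`. A carbon-hydrogen bond forms, a carbon-carbon bond breaks, a hydrogen-nitrogen bond breaks and a nitrogen-nitrogen single bond becomes a double bond: this step and the other members of its class, steps that start from one molecule, taken from a public data set and computed anew, share this pattern of bonds. Membership goes by the changing bonds and by which of them share an atom, not by what else the molecule bears; the largest member has 10 non-hydrogen atoms.

What does the reactant hold at these atoms? It is a single molecule, a propanoic acid with a hydrazine chain on its alpha carbon. C5 bears a methyl group, one hydrogen, N1 and the carboxyl carbon C9. C9 bears a carbonyl oxygen and a hydroxyl group. N1 bears one hydrogen and is joined to N4, which bears two hydrogens, H4 being one of them.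

Which way does H4 travel? N4-H4 breaks and C9-H4 forms in the same step, which carries H4 from a nitrogen atom to the carboxyl carbon.

How does one molecule become two? C5-C9 breaks, and that is the only carbon-carbon bond lost, parting the carboxyl carbon from the chain.

What comes out? C9, bearing H4 in place of C5, is the carbon of formic acid. The other product has a new nitrogen-nitrogen double bond. N4 now bears one hydrogen, N1 bears one hydrogen and a positive formal charge, and C5 carries a negative formal charge.

Barriers from the minimum at the reactant end of the path, in electronic energy, in the gas phase, on geometries optimised at B3LYP-D3(BJ)/def2-SVP.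

This step's barrier reads 55.8 kcal/mol at B3LYP/def2-SVP and 55.4 kcal/mol at B3LYP-D3(BJ)/def2-SVP, a move by -0.4 kcal/mol. The class's own record, 57 steps computed alike: a median move of -0.4 kcal/mol, eight of ten from -0.9 kcal/mol to +0.3 kcal/mol: this step lies inside that span. -0.4 kcal/mol: so small is the class's median move between B3LYP/def2-SVP and B3LYP-D3(BJ)/def2-SVP; for a next step of this class computed alike the allowance is what matters, 0.7 kcal/mol around the barrier at B3LYP/def2-SVP with the median added; eight of ten or more of the counted steps lay inside. This step's own barriers, 55.8 kcal/mol at B3LYP/def2-SVP and 55.4 kcal/mol at B3LYP-D3(BJ)/def2-SVP, differ by 0.4 kcal/mol; once the median is added the distance is 0.0 kcal/mol (the sum: 55.4 kcal/mol): within the allowance. This step is one of the 57 steps counted.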